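`c1cc([C@@H:7]2[CH:2]=[CH:4][CH2:9][N:8]=[N:1]2)co1>>c1cc(/[CH:7]=[CH:2]\[CH:4]=[CH2:9])co1.[N:1]#[N:8]`

`c1ccc([C@@H:7]2[CH:2]=[CH:4][CH2:9][N:8]=[N:1]2)nc1>>c1ccc(/[CH:7]=[CH:2]\[CH:4]=[CH2:9])nc1.[N:1]#[N:8]`

As drawn, from left to right, either reaction is a retro-Diels-Alder loss of dinitrogen from a 3,6-dihydropyridazine to a diene.

The single change between the two structures is the ring group on C7: the 3-furyl member carries a five-membered furan ring, bonded to C7 through a ring carbon that has no bond to the ring oxygen, and the 2-pyridyl member carries a six-membered pyridine ring, bonded to C7 through the ring carbon next to the ring nitrogen. Each reactant contains a six-membered ring of four carbons and two nitrogens, running C7, C2, C4, C9, N8, N1. N8 and N1 are joined by a double bond, as are C2 and C4; C9 is a methylene carbon, and C7 bears one hydrogen and the ring group. In both reactions C7-N1 breaks and C9-N8 breaks. N8-N1 rises to a triple bond, C7-C2 and C4-C9 each rise to a double bond, and C2-C4 drops to a single bond. No bond forms between atoms that are unbonded in the reactant. The varied group sits directly on C7, a reacting atom that is bonded to N1 in the reactant. The products are dinitrogen and an open-chain diene running C7, C2, C4, C9, with the furan or pyridine ring on its end carbon C7 and a methylene end at C9.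

Two barriers that lie 1.0 kcal/mol or less apart count as too close to call; the numbers compared are electronic energies in the gas phase; the zero of both barriers is the reactant at its lowest located minimum; each structure is the one optimised at B3LYP-D3(BJ)/def2-SVP, whatever the level of its energy.

For the 3-furyl member the barrier at B3LYP-D3(BJ)/def2-SVP is 8.5 kcal/mol, for the 2-pyridyl member it is 9.3 kcal/mol: the two lie 0.8 kcal/mol apart, too close to call.

At ωB97M-V/def2-TZVP the calculation gives 12.9 kcal/mol for the 3-furyl member and 15.9 kcal/mol for the 2-pyridyl member; between the two lies a gap of 3.0 kcal/mol, the 3-furyl member being the lower.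

With the change of level the 3-furyl member's barrier moves by +4.4 kcal/mol and the 2-pyridyl member's by +6.6 kcal/mol; with its sign, as the 2-pyridyl member's barrier less the 3-furyl member's, the gap reads +0.8 kcal/mol and then +3.0 kcal/mol: a move of 2.2 kcal/mol.

Among 315 counted pairs that 253 reactions of the class form, a gap moves by 0.4 kcal/mol in the median where a barrier moves by 3.4 kcal/mol (sizes alone), and by 0.8 kcal/mol or less in eight pairs of ten; of the 144 pairs whose gap is called at B3LYP-D3(BJ)/def2-SVP, the order is kept at ωB97M-V/def2-TZVP by 120, turned round by none and too close to call for 24; this pair is among those counted.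

For a further pair of this class, the gap at ωB97M-V/def2-TZVP is usually found within 0.8 kcal/mol of the gap at B3LYP-D3(BJ)/def2-SVP; against a gap's 0.4 kcal/mol, a barrier's own median move is 3.4 kcal/mol: twice as much or more; these numbers leave aside how near either level comes to the truth.

Worked on this pair: a move of 2.2 kcal/mol, beyond the 0.8 kcal/mol that eight of ten keep; at B3LYP-D3(BJ)/def2-SVP the two are too close to call; at ωB97M-V/def2-TZVP the 3-furyl member has the lower barrier.

How often such an estimate holds was counted on some computed cases of the class; for further cases it may hold less often.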